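The bonds that have to be made and broken, labelled atom by atom, stand in this drawing: `COC(OC)[C:1]1=[C:7](OC)[CH2:6][N:9]=[N:3][CH2:2]1>>COC(OC)[C:1]([C:7](OC)=[CH2:6])=[CH2:2].[N:3]#[N:9]`. The step drawn here, read from left to right, is a retro-Diels-Alder loss of dinitrogen from a 3,6-dihydropyridazine to a diene. The reactant `CO[C:7]1=[C:1](C(OC)OC)[CH2:2][N:3]=[N:9][CH2:6]1` is a single six-membered ring of four carbons and two nitrogens. Going round it, C1 is double-bonded to C7, C7 is bonded to the methylene carbon C6, and C6 is bonded to N9. N9 is double-bonded to N3, N3 is bonded to the methylene carbon C2, and C2 closes the ring at C1. C1 carries a dimethoxymethyl group: one carbon bearing a hydrogen and two methoxy groups. C7 carries a methoxy group through its oxygen. C2 and C6 each carry two hydrogens, and N3 and N9 carry no substituent. The two ends of the ring are therefore different as drawn: C2 is bonded to the carbon with the dimethoxymethyl group, and C6 to the carbon with the methoxy group. Two bonds break, C2-N3 and C6-N9, both of them carbon-nitrogen single bonds. No pair of atoms that is unbonded in the reactant becomes bonded. The remaining changes are in bond order between atoms that stay joined: C2-C1 rises to a double bond, C7-C6 rises to a double bond, N9-N3 rises to a triple bond, and C1-C7 drops to a single bond. The carbon-oxygen bonds and carbon-hydrogen bonds of the molecule stay as drawn. The ring is gone in the products: `[CH2:6]=[C:7](OC)[C:1](=[CH2:2])C(OC)OC` is an open chain with methylene ends at C2 and C6, with the dimethoxymethyl group on C1 and the methoxy group on C7, and `N#N` is dinitrogen. Counted from the reactant at its lowest located minimum; in this class one molecule passes through the saddle point; all at B3LYP-D3(BJ)/def2-SVP, geometries and harmonic frequencies too, as an ideal gas at 298.15 K and 1 atm. From electronic to Gibbs free energy a barrier adds three changes: zero-point energy, thermal enthalpy, and entropy times minus the temperature. In electronic energy 9.9 kcal/mol, in free energy 9.2 kcal/mol: this reaction's correction comes to -0.7 kcal/mol. 337 reactions of the class are counted: their median correction is -1.9 kcal/mol, and four of five run from -2.3 kcal/mol to -1.3 kcal/mol; here it lies over that range. For a further reaction of the class: its electronic barrier less 1.9 kcal/mol, margin 0.6 kcal/mol: enough in at least four of five counted reactions. 9.9 kcal/mol less 1.9 kcal/mol leaves 8.0 kcal/mol; computed: 9.2 kcal/mol; the gap, 1.2 kcal/mol, lies outside the margin.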